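`[CH:8]#[N+:1][O-:2].c1coc([CH:3]=[O:5])n1>>c1coc([C@H:3]2[O:2][N:1]=[CH:8][O:5]2)n1`

`Br[C:8]#[N+:1][O-:2].c1coc([CH:3]=[O:5])n1>>Br[C:8]1=[N:1][O:2][C@H:3](c2ncco2)[O:5]1`

One class holds both reactions shown: taken from left to right as drawn, either one is a 1,3-dipolar cycloaddition of a nitrile oxide to a carbonyl group.

One atom on C8 separates the two reactions: the hydrogen member has a hydrogen there, and the bromo member has a bromine. On the left-hand side of each stand two molecules. One is the nitrile oxide, a chain of C8, N1 and O2, with C8 triple-bonded to N1, a formal plus charge on N1 and a formal minus charge on O2. The other is the oxazole aldehyde, whose carbonyl group is made up of C3 and O5, with the oxazole ring attached at C3. On the right-hand side of each stands one uncharged molecule, built around a five-membered ring of C3, O2, N1, C8 and O5. The right-hand side has two new bonds, C8-O5 and O2-C3. No connection between two atoms is gone, but O5-C3 drops to a single bond, and C8-N1, triple on the left, is double on the right. The changed group sits directly on C8, an atom whose bonds change, on both sides: at the carbon end of the nitrile oxide on the left, and on the ring carbon joined to O5 and N1 on the right.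

A difference of 1.0 kcal/mol or less is too close to call; above that, the lower reaction energy is the more negative or less positive one; gas phase and electronic energy are common to the four reaction energies; both reaction energies are defined alike: the difference between the separate, relaxed molecules of the two sides, with the left-hand side subtracted; at neither level is a structure relaxed again: reactants and products stand as optimised at B3LYP-D3(BJ)/def2-SVP.

The reaction energies at M06-2X/def2-TZVP are -35.7 kcal/mol (the hydrogen member) and -39.7 kcal/mol (the bromo member), so that the bromo member lies 4.0 kcal/mol lower.

Taken at ωB97M-V/def2-TZVP, the reaction energy is -37.1 kcal/mol in the hydrogen member's case and -42.4 kcal/mol in the bromo member's; the two differ by 5.3 kcal/mol, with the bromo member the lower.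

The difference, the bromo member's reaction energy less the hydrogen member's, is what a formal exchange would cost or give: the bromo member's reaction forwards together with the hydrogen member's backwards.

The shifts from M06-2X/def2-TZVP to ωB97M-V/def2-TZVP are -1.4 kcal/mol (the hydrogen member) and -2.7 kcal/mol (the bromo member): the difference goes from -4.0 kcal/mol to -5.3 kcal/mol, a change of 1.3 kcal/mol.

Within the class (42 counted pairs from 42 reactions), a reaction energy shifts by 1.8 kcal/mol in the median, a difference by 1.2 kcal/mol (sizes only); eight in ten differences change by 1.5 kcal/mol at most; of 39 pairs with a lower member at M06-2X/def2-TZVP, that member is still the lower at ωB97M-V/def2-TZVP in 39, the other one in none, and the call is too close in none; this pair is one of the pairs counted for the class.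

For a pair of the class that was not counted, the difference at M06-2X/def2-TZVP is kept as the estimate at ωB97M-V/def2-TZVP, with 1.5 kcal/mol either way covering eight cases out of ten; the ranking is kept in 39 of 39 ranked pairs; one reaction energy alone shifts by 1.8 kcal/mol in the median, more than the 1.2 kcal/mol of a difference but short of double; whether either level is right in itself, these counts do not say.

Held against that rule, this pair's difference changes by 1.3 kcal/mol, within the rule's 1.5 kcal/mol; the ranking is the same both times: the bromo member lies lower at M06-2X/def2-TZVP and at ωB97M-V/def2-TZVP.

How often such an estimate holds was counted on some computed cases of the class; for further cases it may hold less often.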